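Start with what the drawing puts at the reacting atoms: `C[C:1]1=[N+:4]([O-:3])CCC1.C[N:7]=[CH2:6]>>C[C@:1]12CCC[N:4]1[O:3][CH2:6][N:7]2C`. As drawn, from left to right, this step is a 1,3-dipolar cycloaddition of a nitrone to an imine.

The nitrone `C[C:1]1=[N+:4]([O-:3])CCC1` is a ring of five atoms: C1, N4 and three methylene carbons in a chain that runs from N4 back round to C1. C1 carries a methyl group and is joined to N4 by a double bond. It bears no hydrogen: its neighbours are the methyl carbon, a ring methylene and N4. N4 holds the formal plus charge, and O3, bonded to N4 alone, holds the formal minus charge. So the nitrone offers a carbon end and an oxygen end on the same ring nitrogen.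

The imine `[CH2:6]=[N:7]C` has a methyl group on N7, and N7 is joined by a double bond to C6, a methylene end with two hydrogens.

Two bonds form in this step. C1-N7 is a new bond, from the methyl-bearing carbon of the nitrone to the nitrogen of the imine, and O3-C6 is a new bond, from the nitrone oxygen to the methylene end. C1-N4 drops to a single bond, and N7-C6 drops to a single bond. At the transition state the reacting atoms C1, N4, O3, C6 and N7 form a ring of five atoms, and the transition state is endo.

The product `C[N:7]1[CH2:6][O:3][N:4]2CCC[C@:1]12C` has a new ring of five atoms, fused to the old ring along C1-N4. C1 now bears four neighbours and no hydrogen, C6 is a methylene between O3 and N7, and the formal charges are gone.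

Counted from the separated molecules: electronic energies, gas phase, geometries from B3LYP-D3(BJ)/def2-SVP throughout. -1.0 kcal/mol: by so much this step's barrier moves from M06-2X/def2-TZVP, 11.6 kcal/mol, to ωB97M-V/def2-TZVP, 10.6 kcal/mol. In its class, 56 steps computed alike, the same change comes to -0.7 kcal/mol in the median and to between -1.1 kcal/mol and -0.2 kcal/mol in eight of ten: this step lies inside that span. Add the class's median to a barrier at M06-2X/def2-TZVP: in eight of ten or more of these steps the sum lay within 0.5 kcal/mol of the barrier at ωB97M-V/def2-TZVP; on a next step of the class allow for as much. For this step too the sum came within the allowance: 10.9 kcal/mol, 0.3 kcal/mol from its barrier at ωB97M-V/def2-TZVP; taken as it is, the barrier at M06-2X/def2-TZVP misses that at ωB97M-V/def2-TZVP by 1.0 kcal/mol; this step is itself among the 56 steps counted.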